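In the reaction `Clc1ccccc1[C@@H:1]1[CH:7]=[CH:4][O:2]1>>Clc1ccccc1/[CH:1]=[CH:7]/[CH:4]=[O:2]`, an ortho-chlorophenyl group sits on C1 of the four-membered ring, with the chlorine on the aromatic carbon next to the one that bears C1. The step drawn here, read from left to right, is a four-electron ring opening of a 2H-oxete. The ring of the reactant holds three carbons and one oxygen, linked in the sequence O2, C1, C7, C4 and back to O2. C1 is a saturated stereocentre that bears one hydrogen, the aryl group, O2 and C7. C7 and C4 each bear one hydrogen and are joined by the one double bond of the ring. O2 links C1 and C4 as a ring oxygen, and C4 is therefore a doubly bonded carbon that carries oxygen. The aryl group is the one substituent on the ring, and no group other than hydrogen stands on C7 or C4. In this step the O2-C1 bond breaks and the ring opens. The four reacting atoms stay linked as a chain, running from C1 through C7 and C4 to O2. The C7-C1 bond rises to a double bond, the O2-C4 bond rises to a double bond, and the C4-C7 bond drops to a single bond. The product `[O:2]=[CH:4]/[CH:7]=[CH:1]/c1ccccc1Cl` is an open-chain aldehyde with no stereocentre: C4 now bears O2 as a carbonyl oxygen, and C1 bears the aryl group on a new double bond drawn trans. The aromatic ring and its chlorine stand outside the list of bonds that change.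

On geometries from B3LYP-D3(BJ)/def2-SVP throughout: electronic energies in the gas phase, with barriers from the reactant at its lowest located minimum. -2.5 kcal/mol: by so much this step's barrier moves from B3LYP-D3(BJ)/def2-SVP, 18.5 kcal/mol, to B3LYP-D3(BJ)/def2-TZVP, 16.0 kcal/mol. Among the 206 steps of its class computed alike the median move is -1.8 kcal/mol; between -2.4 kcal/mol and -1.3 kcal/mol lie eight of ten: this step lies under the lower end of that span. For a next step of this class computed alike: add the class's median to the barrier at B3LYP-D3(BJ)/def2-SVP and allow for 0.6 kcal/mol: so near the sum came to the barrier at B3LYP-D3(BJ)/def2-TZVP in eight of ten or more of these steps. Tried on this step: 16.7 kcal/mol expected, 16.0 kcal/mol found at B3LYP-D3(BJ)/def2-TZVP: off by 0.7 kcal/mol, outside the allowance.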